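The question is how high the barrier of the step `Br[c:4]1[cH:3][cH:9]o[cH:7]1.CS(=O)(=O)[C:1]#[C:2]c1ccccc1>>CS(=O)(=O)[C:1]1=[C:2](c2ccccc2)[C@@H:7]2O[C@H:9]1[CH:3]=[C:4]2Br` stands, and how far that number differs from one level of theory to another.

In `Br[c:4]1[cH:3][cH:9]o[cH:7]1` the five-membered ring holds one oxygen, flanked by C7 and C9. C7 is bonded to C4, which carries the bromine, and C9 is bonded to C3, which carries a hydrogen. In `CS(=O)(=O)[C:1]#[C:2]c1ccccc1` the triple bond C1-C2 has the sulfonyl group on C1 and the phenyl group on C2. Reading both sides of the step, C9-C1 forms and C7-C2 forms, which places the sulfonyl-bearing carbon beside C9 and the phenyl-bearing carbon beside C7. C3-C4 rises to a double bond, while C9-C3 and C4-C7 each drop to a single bond. C1-C2 is drawn triple on the left and double on the right. At the saddle point the reacting atoms form a ring of six atoms.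

Here the level is B3LYP-D3(BJ)/def2-SVP in the gas phase, energies are told in electronic energy and a barrier is measured from the separated molecules, save where something else is named. The saddle point and the minima on both sides were optimised at B3LYP-D3(BJ)/def2-SVP, and every other level named below is a single point on those structures. The step drawn here, read from left to right, is a Diels-Alder reaction with an alkyne as the dienophile. A second start with the sulfonyl group turned by a quarter turn about its bond to the alkyne carbon led to another saddle point, about as high in electronic energy (b3lyp-d3bj with def2-svp), so the saddle point given here is one of the two found, and its barrier is not shown to be the lowest.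

How high is the saddle point at each level? And how far does each single point stand from the number at the level of the geometry?

The reference number for the step is a barrier of 8.5 kcal/mol at B3LYP-D3(BJ)/def2-SVP in the gas phase, in electronic energy, above the separated molecules. The single points then enter one by one, beginning with a barrier of 20.9 kcal/mol at B3LYP/def2-SVP//B3LYP-D3(BJ)/def2-SVP in the gas phase, in electronic energy, above the separated molecules. Next in line stands a barrier of 12.3 kcal/mol at M06-2X/6-31G(d)//B3LYP-D3(BJ)/def2-SVP in the gas phase, in electronic energy, above the separated molecules. Third comes a barrier of 10.4 kcal/mol at PBE0-D3(BJ)/def2-TZVP//B3LYP-D3(BJ)/def2-SVP in the gas phase, in electronic energy, above the separated molecules. The last single point brings a barrier of 17.9 kcal/mol at ωB97X-D/def2-TZVP//B3LYP-D3(BJ)/def2-SVP in the gas phase, in electronic energy, above the separated molecules.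

Now the two ends of the step, the separate reactants and the bridged product. For these the calculation has a reaction energy of -26.4 kcal/mol at B3LYP-D3(BJ)/def2-SVP in the gas phase, in electronic energy, between the separate, relaxed molecules of the two sides. The single points, in the same order, start with a reaction energy of -12.0 kcal/mol at B3LYP/def2-SVP//B3LYP-D3(BJ)/def2-SVP in the gas phase, in electronic energy, between the separate, relaxed molecules of the two sides. Then comes a reaction energy of -26.4 kcal/mol at M06-2X/6-31G(d)//B3LYP-D3(BJ)/def2-SVP in the gas phase, in electronic energy, between the separate, relaxed molecules of the two sides. Third stands a reaction energy of -27.7 kcal/mol at PBE0-D3(BJ)/def2-TZVP//B3LYP-D3(BJ)/def2-SVP in the gas phase, in electronic energy, between the separate, relaxed molecules of the two sides. The series closes with a reaction energy of -21.8 kcal/mol at ωB97X-D/def2-TZVP//B3LYP-D3(BJ)/def2-SVP in the gas phase, in electronic energy, between the separate, relaxed molecules of the two sides.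

What remains is the distance of each level from the level of the geometry, taken in the same order. Beginning with the dispersion term, at B3LYP-D3(BJ)/def2-SVP, in electronic energy, the D3(BJ) dispersion term lowers the barrier, counted from the separated molecules, by 12.4 kcal/mol. For the next single point, from B3LYP-D3(BJ)/def2-SVP to M06-2X/6-31G(d)//B3LYP-D3(BJ)/def2-SVP the barrier, counted from the separated molecules, rises by 3.8 kcal/mol; both barriers are in electronic energy in the gas phase. With the third, from B3LYP-D3(BJ)/def2-SVP to PBE0-D3(BJ)/def2-TZVP//B3LYP-D3(BJ)/def2-SVP the barrier, counted from the separated molecules, rises by 1.9 kcal/mol; both barriers are in electronic energy in the gas phase. And for the last single point, from B3LYP-D3(BJ)/def2-SVP to ωB97X-D/def2-TZVP//B3LYP-D3(BJ)/def2-SVP the barrier, counted from the separated molecules, rises by 9.4 kcal/mol; both barriers are in electronic energy in the gas phase.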